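What the forecaster could see was the drawn reaction, with the bonds that change marked, and the method and medium named; what it could not see was any computed number, for an energy or for a length. The reaction is `Clc1cccc(c1)-c1c(/[CH:8]=[N:6]\c2ccc(F)cc2)c2ccccc2s1.[CH:1]1=[C:10]([N:2]2CCC[C@H]2[C:9]([OH:4])=O)CCOC1>>c1c(-c2sc3ccccc3c2[C@@H:8]([C@H:1]2/[C:10](CCOC2)=[N+:2]2\CCC[C@H]2[C:9]([O-:4])=O)[NH:6]c2ccc(F)cc2)cccc1Cl`. The change drawn is an addition of a proline enamine to an imine.

In the reactants the substrate has a double bond N6-C8, and the pyranone proline enamine has a double bond C10-C1, with N2 attached to C10 and an acid group on C9 that carries H4 on O4. In the product C8-C1 is a new bond, the former H4 is bonded to N6, N2 carries a positive charge and O4 a negative one. C10-C1 and N6-C8 are drawn there as single bonds, and N2-C10 as a double bond.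

The forecaster reasoned that C1 would attack C8 while the acid delivered H4 to N6. It thought that charge separation would be prohibitive unless H4 was substantially in flight at the saddle point. The forecaster argued that N6 would become much more basic as C8-C1 closed, and that it would pull on the proton. It assumed that only the growing iminium would stabilise the carboxylate, which should favour a proton roughly shared between O4 and N6. The forecaster expected the oxygen-hydrogen contact to be shorter than the nitrogen-hydrogen contact. The forecaster reasoned that the electron-rich enamine and an acid held within the pair would keep the barrier down. It expected the conjugated benzothiophene group on C8 to work against this, since that group would obstruct the approach and lose conjugation. The substituted enamine carbon C1 should add to that opposition.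

OrbMol v2 (a neural network potential) gave the energies and geometries. Throughout, barriers count from the two partners' complex, in gas-phase electronic energy, except where stated.

The height of the saddle point is the first question. The computation shows a 17.3 kcal/mol barrier. The blind forecast of 13.0 kcal/mol for the barrier lies 4.3 kcal/mol under the calculated value. The step as a whole has a 1.0 kcal/mol reaction energy, between the minima at either end. The path was traced from a single starting conformer.

The geometry of the saddle point comes next, beginning with the carbon-carbon contact. The transition state has C8-C1 at 2.25 Å at the transition state, and the product has C8-C1 measuring 1.57 Å at the product end. Bond orders are Wiberg values, by GFN2-xTB. For this contact the transition state shows a C8-C1 bond order of 0.30 in the transition structure. Around it the same structure shows a C10-C1 bond order of 1.39 and an N2-C10 bond order of 1.36. The imine and acid groups show an N6-C8 bond order of 1.39 and an O4-C9 bond order of 1.42.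

Now the proton, with the oxygen side taken up here. The reactant has H4-O4 at 0.98 Å at the reactant end. The saddle point has an H4-O4 bond order of 0.11 at the saddle point and an H4-O4 distance of 1.60 Å at the transition state. The guess of 1.20 Å for H4-O4 is 0.40 Å shorter than the calculated value.

The nitrogen side remains. The product has N6-H4 at 1.02 Å at the path's end. The saddle point has an N6-H4 bond order of 0.79 at the transition state and an N6-H4 distance of 1.06 Å in the transition state. The forecast of 1.30 Å for N6-H4 is 0.24 Å longer than the calculated value. The potential was built to copy ωB97M-V in def2-TZVPD. The energy of the saddle point was lowered by three tenths of a kcal/mol, a shift fitted to DFT on like steps.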